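The bonds that have to be made and changed carry their atom labels in the reaction as drawn: `N#Cc1cccc([C:6]#[N+:8][O-:3])c1.COC(=O)[C:4]#[C:5]C(F)(F)F>>COC(=O)[c:4]1[c:6](-c2cccc(C#N)c2)[n:8][o:3][c:5]1C(F)(F)F`. As drawn, from left to right, this step is a 1,3-dipolar cycloaddition of a nitrile oxide to an alkyne. Two bonds have to be made, C6-C4 and O3-C5. No atom leaves either molecule: everything in the two starting materials ends up in the one product.

One partner is a benzene ring with two groups meta to each other. The cyano group is one of them, and its bonds stay as drawn. The other is the nitrile oxide unit, where C6 is the carbon on the benzene ring, joined by a triple bond to N8. N8 is joined by a single bond to O3. As drawn, N8 carries a formal plus charge and O3 a formal minus charge. The unit therefore has two ends, C6 and O3, and these are the atoms of this partner that take on new bonds.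

The other partner is an alkyne with C4 and C5 joined by a triple bond. C4 bears the methyl ester group and C5 bears the trifluoromethyl group, and neither alkyne carbon has a hydrogen. The pairing as drawn joins C6 to C4 and O3 to C5. The carbon with the benzene ring thus becomes a neighbour of the carbon with the ester, and the oxygen becomes bonded to the carbon with the trifluoromethyl group. At the saddle point the reacting atoms C6, N8, O3, C5 and C4 form a ring of five atoms.

The product is an isoxazole, and its five-membered ring is the new feature. C4-C5 and C6-N8, drawn as triple bonds in the starting materials, are ring bonds here, and the formal charges are gone. C6 now bears the cyanophenyl group, C4 the ester and C5 the trifluoromethyl group.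

Counted from the separated molecules; in this class two molecules meet at the saddle point; all at B3LYP-D3(BJ)/def2-SVP, geometries and harmonic frequencies too, as ideal gases at 298.15 K and 1 atm each. Added here are the changes in zero-point energy and thermal enthalpy and the entropy term, which is minus the temperature times the change in entropy. The barrier goes from 4.3 kcal/mol in electronic energy to 19.0 kcal/mol in free energy: by +14.7 kcal/mol. The entropy term alone comes to +14.5 kcal/mol: at the saddle point two molecules move as one unit, and free motion has turned into vibration. In the 118 reactions counted for this class the median correction is +13.4 kcal/mol, four in five from +11.8 kcal/mol to +15.2 kcal/mol; here it lies inside that range. What to try on a further reaction of the class: add 13.4 kcal/mol, allow a margin of 1.8 kcal/mol; at least four cases in five stayed inside that. Here: 17.7 kcal/mol by the sum, 19.0 kcal/mol by the calculation: 1.3 kcal/mol apart, inside the margin.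

How often such an estimate holds was counted on some computed cases of the class; for further cases it may hold less often.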